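In `CCC(=O)C[CH2:8][C:2](C)(C)[Se@@:3](C)=[O:6]>>CCC(=O)C[CH:8]=[C:2](C)C.C[Se:3][OH:6]` one bond has to be made, H8-O6, and two have to be broken, H8-C8 and C2-Se3.

The step drawn here, read from left to right, is a selenoxide syn elimination.

What stands on the left? The reactant `CCC(=O)C[CH2:8][C:2](C)(C)[Se@@:3](C)=[O:6]` is one open-chain molecule. An ethyl group flanks its ketone carbonyl on one side; on the other, a single methylene group separates the carbonyl carbon from C8.

What sits at the reacting atoms? C8 is a methylene carbon, and H8 is one of its two hydrogens. Its neighbour C2 is a quaternary carbon with two methyl groups, and it is bound to Se3. Se3 is a stereocentre as drawn and bears a methyl group as well as C2 and O6. O6 is bound to selenium alone, by a bond drawn double, and carries no hydrogen on the left.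

What stands on the right? Two molecules, neither of them charged as drawn. The larger, `CCC(=O)C[CH:8]=[C:2](C)C`, is an unsaturated ketone: C8-C2 rises to a double bond, with two methyl groups on C2 and one remaining hydrogen on C8. The smaller, `C[Se:3][OH:6]`, holds Se3 with its methyl group and O6, now joined to selenium by a bond drawn single and carrying the former H8. Se3 is no stereocentre there.

In this class one molecule becomes two; energies, geometries and harmonic frequencies alike come from B3LYP-D3(BJ)/def2-SVP, gas phase; for both reaction energies the reactant side's energy is taken off the product side's: a difference between the separate, relaxed molecules of the two sides. In electronic energy the reaction energy is 3.4 kcal/mol, with zero-point energy 0.5 kcal/mol: this step's correction comes to -2.9 kcal/mol. The correction is a change in zero-point energy, the energy that every vibration keeps even at absolute zero: two molecules made from one have fewer vibrations together than the one had. Across all classes, over 8,144 computed steps in which one molecule becomes two (none larger than 24 non-hydrogen atoms), the median of the corrections is -3.8 kcal/mol and four in five fall between -5.0 kcal/mol and -2.4 kcal/mol; so a step of no known class is estimated by its electronic reaction energy less 3.8 kcal/mol, with 1.4 kcal/mol as the margin. In this class by itself 106 steps are counted: a median correction of -2.3 kcal/mol, with four in five from -2.7 kcal/mol to -1.9 kcal/mol; the step told here stands under that range. The reaction energy with zero-point energy of a further step of this class is estimated by its electronic reaction energy less 2.3 kcal/mol, the margin being 0.4 kcal/mol, as far as that range reaches from the median; neither margin says how accurate a reaction energy is at this level: each measures the spread of the correction. The coarser rule, worked on this step, gives -0.4 kcal/mol where the calculation has 0.5 kcal/mol: 0.9 kcal/mol apart, inside the coarser rule's margin of 1.4 kcal/mol. By the class's median, 3.4 kcal/mol less 2.3 kcal/mol, the estimate for this step is 1.1 kcal/mol: a gap of 0.6 kcal/mol to the computed 0.5 kcal/mol, outside the class's margin of 0.4 kcal/mol; on this step the class's rule is the closer of the two.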